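`O=[C:7](O/[CH:2]=[CH:9]/O)[NH2:5]`

Let us put the reactant on the board and read it slowly: `N[C:7](=O)[O:1]/[CH:2]=[CH:9]/O`. C7 carries an amino group and a carbonyl oxygen, and it is bonded to O1. O1 sits on C2, C2 is double-bonded to C9, and C9 bears a hydroxyl group. Each carbon of the double bond has an oxygen on it. We label the nitrogen of the amino group N5, as here: `O=[C:7](O/[CH:2]=[CH:9]/O)[NH2:5]`.

This one molecule has two channels drawn for it. Here is channel 2: `N[C:7](=O)[O:1]/[CH:2]=[CH:9]/O>>N[C:7](=O)[C@H:9](O)[CH:2]=[O:1]`. We see that C7-C9 forms and C7-O1 breaks. C2-O1 rises to a double bond, and C2-C9 drops to a single bond. In the product the amino group stays on C7, and C9 carries C7, C2 and the hydroxyl group.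

Now channel 1: `O=[C:7](O/[CH:2]=[CH:9]/O)[NH2:5]>>O=[C:7]1O[C@H:2]1[C@H:9](O)[NH2:5]`. Here C7-C2 forms, N5-C9 forms and C7-N5 breaks, while C2-C9 drops to a single bond. In the reactant the amino group is on C7; in the product it is on C9, beside the hydroxyl group. The product of channel 1 holds a three-membered ring. At the saddle point of each channel the reacting atoms form a ring of four atoms.

What would one expect from these drawings alone? The forecaster reasoned that a shift through four centres would be costly. It thought that the atoms of channel 2 would be well set up all the same, with C9 nucleophilic and C7 electrophilic. The forecaster argued that channel 1 would have to give up a stabilised amide linkage to build its three-membered ring. It expected that this would push the barrier of channel 1 far higher. The forecaster expected that channel 2 would have the clearly lower barrier, and it guessed a definite figure for the gap.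

The energies are the RGD1 data set's own, at B3LYP-D3/TZVP; the set assigned each saddle point to its reaction with a trained classifier and reports no path followed from any of them at a DFT level; bond orders and charges are ours, at B3LYP-D3(BJ)/def2-SVP on the data set's geometries. The level is B3LYP-D3/TZVP in the gas phase and the energies are given in electronic energy, unless something else is named; a barrier is counted from the reactant as the data set optimised it on its own. The blind forecast that channel 2 would have the lower barrier holds: the barrier in electronic energy at B3LYP-D3/TZVP in the gas phase (above the reactant as the data set optimised it on its own) on channel 2, 58.8 kcal/mol, is lower than that on channel 1, 75.6 kcal/mol. On the size of the gap: the blind forecast of 25.0 kcal/mol for the gap by which channel 2 would lie below the other, both barriers taken in electronic energy at B3LYP-D3/TZVP in the gas phase (above the reactant as the data set optimised it on its own), came out 8.2 kcal/mol too large.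

Channel 2 has the lower barrier of the two channels told here. In the calculation, the barrier in electronic energy at B3LYP-D3/TZVP in the gas phase (above the reactant as the data set optimised it on its own) of channel 2 lies 16.8 kcal/mol below that of channel 1. Turning to the two sides of each reaction: the reaction energy in electronic energy at B3LYP-D3/TZVP in the gas phase (between the molecules of the two sides, each as the data set optimised it on its own) on channel 2, -10.9 kcal/mol, is lower than that on channel 1, 27.0 kcal/mol.

Now we look inside the two saddle points. The bond orders are of Wiberg's kind, in the IAO basis, at B3LYP-D3(BJ)/def2-SVP on the data set's geometries. The transition state is central in both channels.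

Take channel 2 and its two bonds at C7. C7-C9 has made 31% of its change in bond order at the transition state of channel 2, and C7-O1 has made 60% of its change in bond order. C7-O1 is further along than C7-C9 at the transition state of channel 2. Over both of them, the two forming and breaking bonds have made 45% of their change in bond order on average at the transition state of channel 2.

Channel 1 has three bonds to look at. C7-C2 has made 73% of its change in bond order at the transition state of channel 1, N5-C9 has made 42% of its change in bond order, and C7-N5 has made 33% of its change in bond order. Measured against C7-C2, the picture has two parts: at the transition state of channel 1, N5-C9 is less advanced than C7-C2, and at the transition state of channel 1, C7-N5 is less advanced than C7-C2. Over all three, the three forming and breaking bonds have made 49% of their change in bond order on average at the transition state of channel 1.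

Finally we set the two saddle points side by side: the synchronicity at the transition state of channel 1, 0.76, is larger than that at the transition state of channel 2, 0.69.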